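Bonds to sort out in `CC/[C:1](=[N:3]\C(F)(F)F)[N:5](C)[C:4](C)=O>>CC/[C:1]([N:3](C(F)(F)F)[C:4](C)=O)=[N:5]\C`: C4-N3 forms and C4-N5 breaks. As drawn, from left to right, this step is a 1,3-shift of an acyl group between the two nitrogens of an amidine. The reactant is a neutral amidine built on C1, which carries an ethyl group, a double bond to N3 and a single bond to N5. N3 bears a trifluoromethyl group. N5 has three neighbours: C1, a methyl group and C4. C4 is the carbonyl carbon of an acetyl group, with a methyl group and a double-bonded oxygen of its own. C4 passes from N5 to N3. The product is again a neutral amidine on C1. In it N3 carries the trifluoromethyl group and the acetyl group beside C1, and N5 is bonded to C1 and its methyl group alone. N5-C1 rises to a double bond and C1-N3 drops to a single bond. The geometries are those optimised in the gas phase, and a solvent model enters by single-point energies on them; the barriers told here are electronic energies, all at B3LYP-D3(BJ)/def2-SVP; a barrier is counted from the reactant at its lowest located minimum. From the gas phase to a conductor-like polarizable continuum model of toluene this step's barrier goes from 31.0 kcal/mol to 30.4 kcal/mol; the shift with the change of medium is -0.6 kcal/mol. Looking at all 86 counted steps of this class, the shifts centre on a median of -1.1 kcal/mol, with eight of ten inside -2.0 kcal/mol to -0.4 kcal/mol; this step, itself counted, lies within that span. When a further step of the class is taken up, take 1.1 kcal/mol off the value in the gas phase, and the result estimates that step's barrier in the conductor-like model of toluene, in most cases within 0.9 kcal/mol (so far does the span reach from its median); such a margin leaves the continuum model's own error aside; the margin of this class is larger than half of its median shift (0.9 kcal/mol against 1.1 kcal/mol): in eight of ten counted steps the barrier shifts the same way, by -2.0 kcal/mol at one end and -0.4 kcal/mol at the other. Carried out on this step, the rule gives 31.0 kcal/mol less 1.1 kcal/mol, that is 29.9 kcal/mol, and the calculation in the conductor-like model of toluene has 30.4 kcal/mol, a distance of 0.5 kcal/mol, inside the margin; the barrier in the gas phase, left as it is, lies 0.6 kcal/mol from the value computed in the conductor-like model of toluene.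

How often such an estimate holds was counted on some computed cases of the class; for further cases it may hold less often.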